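Let's begin by looking at the step as drawn: `C[C:7]1(C)[S:2][CH:6]=[CH:1][CH:3]=[C:8]1c1cccc(C#N)c1>>C[C:7](C)=[C:8](c1cccc(C#N)c1)/[CH:3]=[CH:1]\[CH:6]=[S:2]`. Which bonds have to be made and which broken? Look at S2 on the left: it is joined to C6 and to C7. On the right, S2 is joined to C6 alone, so S2-C7 breaks. Does any bond form between atoms that were apart? No, none does. The rest is a change of order in the drawing. S2-C6 rises to a double bond, C7-C8 rises to a double bond and C3-C1 rises to a double bond. C8-C3 drops to a single bond, and C1-C6 drops to a single bond.

Now count the ring on the left: S2, C6, C1, C3, C8 and C7 make six atoms. C7 carries two methyl groups, and C8 carries a benzene ring with a cyano group. Both groups stay where they are on the right, where you find an open chain ending in S2.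

The step drawn here, read from left to right, is a six-electron ring opening of a 2H-thiopyran, in which the bond from sulfur to the saturated ring carbon breaks, to an open-chain thiocarbonyl compound with a cis middle double bond.

Where do the structures come from? The saddle point and the minima on both sides were optimised at B3LYP-D3(BJ)/def2-SVP, and every other level you meet today is a single point on those geometries. That leaves you with two open questions. How high is the barrier at each level, and how far does the number differ from one level to the next?

Before any number, you need the convention: energies are given in electronic energy at B3LYP-D3(BJ)/def2-SVP in the gas phase, unless something else is named, and a barrier is counted from the reactant at its lowest located minimum.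

Start with the level of the geometries. There the calculation gives a barrier of 22.8 kcal/mol in electronic energy above the reactant at its lowest located minimum at B3LYP-D3(BJ)/def2-SVP in the gas phase. What about the step from end to end? For that you have a 15.9 kcal/mol reaction energy in electronic energy between the separate, relaxed molecules of the two sides at B3LYP-D3(BJ)/def2-SVP in the gas phase.

Next, take B3LYP/def2-SVP, which has the same basis set in its name. What does it give for the barrier? You get a barrier of 22.3 kcal/mol in electronic energy above the reactant at its lowest located minimum at B3LYP/def2-SVP//B3LYP-D3(BJ)/def2-SVP in the gas phase. The step from end to end comes to a 12.8 kcal/mol reaction energy in electronic energy between the separate, relaxed molecules of the two sides at B3LYP/def2-SVP//B3LYP-D3(BJ)/def2-SVP in the gas phase. And the shift against the level of the geometries? In electronic energy in the gas phase, the change from B3LYP-D3(BJ)/def2-SVP to B3LYP/def2-SVP//B3LYP-D3(BJ)/def2-SVP moves the barrier, counted from the reactant at its lowest located minimum, by 0.5 kcal/mol, which counts as about the same.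

Now change the basis set in the name, and you arrive at B3LYP/6-31G(d). What stands there for the barrier? The calculation has a barrier of 21.7 kcal/mol in electronic energy above the reactant at its lowest located minimum at B3LYP/6-31G(d)//B3LYP-D3(BJ)/def2-SVP in the gas phase. And for the step from end to end, you have a 10.6 kcal/mol reaction energy in electronic energy between the separate, relaxed molecules of the two sides at B3LYP/6-31G(d)//B3LYP-D3(BJ)/def2-SVP in the gas phase. Outside that comparison, ωB97M-V/def2-TZVP, which benchmarks usually find more accurate, gives this step a barrier of 30.8 kcal/mol and a reaction energy of +19.4 kcal/mol on the same geometries.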